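`CCC[C@H:1]([C:2](C)=[O:8])[SiH:3](C)C`

Si3-O8 has to be made and Si3-C1 has to be broken in the step `CCC[C@H:1]([C:2](C)=[O:8])[SiH:3](C)C>>CCC/[CH:1]=[C:2](/C)[O:8][SiH:3](C)C`. The step drawn here, read from left to right, is a 1,3-shift of a silyl group from carbon to oxygen. In the reactant, `CCC[C@H:1]([C:2](C)=[O:8])[SiH:3](C)C`, C1 carries a propyl chain, one hydrogen, the silicon Si3 and the carbonyl carbon C2. C2 bears a methyl group and the doubly bonded oxygen O8. Si3 bears two methyl groups and one hydrogen, and these three stay attached to it on both sides of the arrow. C1 and O8 are both joined to C2, so the silyl group moves between two atoms that stand on either side of C2. In the product, `CCC/[CH:1]=[C:2](/C)[O:8][SiH:3](C)C`, Si3 is attached to O8, and O8 is attached to C2. C1 keeps its propyl chain and its hydrogen, and C2 keeps its methyl group. As drawn, C1-C2 rises to a double bond and C2-O8 drops to a single bond in the same step. C1 is a stereocentre in the reactant and a doubly bonded carbon in the product.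

What follows is electronic energy at B3LYP-D3(BJ)/def2-SVP in the gas phase wherever nothing else is named, with each barrier counted from the minimum at the reactant end of the path. Bond orders are Wiberg bond orders in the IAO basis. The atoms to look at along the path are Si3, O8 and C1: in the calculation, 2% into the stretch of the path in which the bonds change, the electronic energy at B3LYP-D3(BJ)/def2-SVP in the gas phase stands at 15.5 kcal/mol above the minimum at the reactant end of the path; Si3-O8 is 2.50 Å long (bond order 0.07), Si3-C1 is 1.96 Å long (0.78). Where does the transition state lie? The transition state lies at 51% of the stretch of the path in which the bonds change. How high does the energy stand at that point? In the calculation the step meets a barrier in electronic energy above the minimum at the reactant end of the path at B3LYP-D3(BJ)/def2-SVP in the gas phase that comes to 36.7 kcal/mol. Energies computed on the same geometry give a barrier in electronic energy above the minimum at the reactant end of the path at ωB97M-V/def2-TZVP//B3LYP-D3(BJ)/def2-SVP in the gas phase that comes to 32.5 kcal/mol. How far have the forming and breaking bonds come at the transition state? The two forming and breaking bonds have made 53% of their change in bond order at the transition state, on average: by that measure (under 40% early, over 60% late) it is central; where it lies on the way, in per cent of the stretch, is another measure. Along the path the bonds change in one stage.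

Then the atoms to look at are once more Si3, O8 and C1: 76% into the stretch of the path in which the bonds change, the electronic energy at B3LYP-D3(BJ)/def2-SVP in the gas phase stands at 27.6 kcal/mol above the minimum at the reactant end of the path; Si3-O8 is 1.81 Å long (bond order 0.62), Si3-C1 is 2.58 Å long (0.11). At 76% of that stretch the path is not yet at its end: the energy there lies 36.1 kcal/mol above the minimum at the product end of the path. The step has a reaction energy in electronic energy between the minima at the two ends of the path at B3LYP-D3(BJ)/def2-SVP in the gas phase that comes to -8.5 kcal/mol.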